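Here are the bonds to be made and broken in `C=[C:2](C)[CH:6]=O.[H]/N=[C:9](/C)[NH2:4]>>[H]/N=[C:9](/C)[C:2](=C)C.O=[CH:6][NH2:4]`: C9-C2 forms, N4-C6 forms, C2-C6 breaks, C9-N4 breaks. The steps of its class are taken from two public data sets and computed anew: those in which the same pattern of bonds between the same elements forms, breaks and changes in order.

What are you looking at on the left? The molecule `C=[C:2](C)[CH:6]=O` is an aldehyde. Its carbonyl carbon, C6, carries the oxygen and one hydrogen, and its remaining bond runs to C2. C2 is an alkene carbon: besides C6 it bears a methyl group and, by a double bond, a methylene end. The partner, `[H]/N=[C:9](/C)[NH2:4]`, is acetamidine. Its carbon C9 bears a methyl group, an imine nitrogen with one hydrogen on it, and the amino nitrogen N4, joined by a single bond.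

Which atoms do the work? You need four of them: C2, C6, C9 and N4. The carbonyl group, the carbon-carbon double bond and the imine unit stay as drawn, since none of their bonds stands among the four that change. No hydrogen passes from one molecule to the other, and no atom carries a formal charge on either side.

How are the four atoms linked in the step? At the saddle point the reacting atoms form a ring of four atoms, running through C2, C9, N4 and C6.

And what is new on the right? C9 now bears the carbon C2 in the place of N4, and that gives the imine `[H]/N=[C:9](/C)[C:2](=C)C`. C6 now bears N4 in the place of C2, and that gives formamide, `NC=O`.

Electronic energies in the gas phase, barriers from the separated molecules; both levels on geometries from B3LYP-D3(BJ)/def2-SVP. Between B3LYP/def2-SVP and B3LYP-D3(BJ)/def2-SVP this step's barrier moves by -8.5 kcal/mol: from 83.5 kcal/mol to 75.0 kcal/mol. For that change the class's median is -8.1 kcal/mol over 34 steps computed alike; eight of ten lie between -9.6 kcal/mol and -6.8 kcal/mol; this step lies inside that span. The barrier at B3LYP/def2-SVP with the class's median added came within 1.5 kcal/mol of the barrier at B3LYP-D3(BJ)/def2-SVP in eight of ten or more of these steps: allow for as much on a next step of the class. For this step the sum is 75.4 kcal/mol and the barrier at B3LYP-D3(BJ)/def2-SVP 75.0 kcal/mol: 0.4 kcal/mol apart, within the allowance; without the median added the miss is 8.5 kcal/mol; this step is one of the 34 steps counted.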